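The question: how high is the barrier for the step that joins these two molecules into one ring, how long are the forming bonds at the transition state, and what does that transition state look like?

The forecaster saw only the structures, the bonds that change, the level and the medium, and no number of the calculation. Partner A is `CO[C:8](C)=[C:1]=O`, which bears C1 and C8, and partner B is `COC([CH:7]=[O:4])OC`, which bears O4 and C7. C8 carries a methoxy group and a methyl group, C1 sits between C8 and an oxygen, and C7 carries a carbon with two methoxy groups. Two bonds form, C8-C7 and C1-O4. C8-C1 drops to a single bond, and C7-O4 drops to a single bond. The product `COC(OC)[C@H:7]1[O:4][C:1](=O)[C@:8]1(C)OC` holds C7, C8, C1 and O4 in one ring.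

The forecaster reasoned that C1 should be the most electrophilic site and O4 the most nucleophilic one. It reasoned that C1-O4 should therefore run well ahead of C8-C7. At the transition state C1-O4 should be well advanced and C8-C7 should still be long. The forecaster thought that the methoxy group on C8 should raise the nucleophilicity of C8. It thought that the acetal group on C7 should make C7 more electrophilic. The forecaster judged that closing the lactone ring and bending the linear unit at C1 would make the step hard, and that the two groups should ease it somewhat. The forecaster inferred a figure for the barrier from that balance. The forecaster concluded that the average of the two bonds would place a central transition state midway along the path.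

Now the answer. For the energies, what follows is electronic energy with zero-point energy at ωB97M-V/def2-TZVP on geometries from B3LYP-D3(BJ)/def2-SVP in the gas phase wherever nothing else is named, with each barrier counted from the complex of the two partners. The path runs in one stage. The climb from the complex comes out as a barrier in electronic energy with zero-point energy above the complex of the two partners at ωB97M-V/def2-TZVP//B3LYP-D3(BJ)/def2-SVP in the gas phase that comes to 21.2 kcal/mol. The blind forecast of 30.0 kcal/mol for the barrier in electronic energy with zero-point energy above the complex of the two partners at ωB97M-V/def2-TZVP//B3LYP-D3(BJ)/def2-SVP in the gas phase lies 8.8 kcal/mol over the calculated value. The path as a whole carries a reaction energy of -37.1 kcal/mol in electronic energy with zero-point energy between the minima at the two ends of the path at ωB97M-V/def2-TZVP//B3LYP-D3(BJ)/def2-SVP in the gas phase. Among the frontier orbitals, the gap from the HOMO of partner A to the LUMO of partner B at B3LYP-D3(BJ)/def2-SVP, 4.2 eV, is smaller than the gap from the HOMO of partner B to the LUMO of partner A at B3LYP-D3(BJ)/def2-SVP, 5.5 eV.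

The geometry comes next, and the optimised structure has C8-C7 at 2.25 Å at the transition state. The forecast of 2.30 Å for C8-C7 is 0.05 Å longer than the calculated value and counts as a hit. The other forming bond appears as C1-O4 at 2.07 Å. The forecast of 1.85 Å for C1-O4 is 0.22 Å shorter than the calculated value. The two new bonds then reach their final form, with C8-C7 at 1.56 Å at the product end of the path and C1-O4 at 1.37 Å.

For the electronic side of the same geometry, bond orders are Wiberg bond orders in the IAO basis and charges are IAO charges, at B3LYP-D3(BJ)/def2-SVP. The saddle point carries C8-C7 with a bond order of 0.27 at the transition state and C1-O4 with a bond order of 0.26. The other two changing bonds appear as C8-C1 with a bond order of 1.30 and C7-O4 with a bond order of 1.50. Of the two forming bonds, C8-C7 has covered 28% of the way to its product bond order, and C1-O4 has covered 24% of the way to its product bond order. The forecast that C1-O4 would run well ahead of C8-C7 does not hold: by this measure the two bonds are nearly level. On average the two forming bonds stand at 26% of their change in bond order. As to the look of the saddle point, the blind forecast that the transition state would be central does not hold: the transition state is early.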